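Look at the reactant, `[H]/N=[C:1](/[C:8](C)=O)[C:3](N)=[CH2:7]`, and read off what sits where. C1 is an imine carbon, doubly bonded to a nitrogen that bears a hydrogen. It carries two carbon substituents: C8, the carbonyl carbon of an acetyl group, and C3. C3 bears an amino group and is doubly bonded to the terminal methylene carbon C7. Now the product, `C[C:8](=O)[CH2:7][C:3](N)=[C:1]=N`. The acetyl group has moved: C8 now sits on C7, and C1 is doubly bonded both to its nitrogen and to C3. Which bonds have to change? C8-C7 forms and C1-C8 breaks. C1-C3 rises to a double bond, and C3-C7 drops to a single bond. The reacting atoms C1, C3, C7 and C8 form a ring of four atoms at the transition state.

What would you say with only these drawings in hand? The forecaster reasoned that one sigma bond breaks and one forms at the same migrating carbon, so it expected a single cyclic passage. The forecaster argued that the amino group on C3 could stabilise positive charge in the three-carbon framework, while the acetyl unit could take up negative charge on its oxygen. The old bond should then loosen at little cost, so the forecaster expected C1-C8 to change before C8-C7. The forecaster judged the step to be uphill, and it expected the transition state to be late for that reason. The forecaster thought the bridging of three carbons would be demanding, but it expected the push and pull of the substituents to keep the climb down.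

Now walk the path. Two conventions before you start: by bond order is meant the Wiberg bond order in the IAO basis, by charge the IAO charge, and energies are given in electronic energy at B3LYP-D3(BJ)/def2-SVP in the gas phase, unless something else is named, and a barrier is counted from the minimum at the reactant end of the path.

Where do the acetyl carbon's two contacts stand near the start of the stretch? In the calculation, at 24% of the stretch of the path in which the bonds change the electronic energy at B3LYP-D3(BJ)/def2-SVP in the gas phase is 39.9 kcal/mol above the minimum at the reactant end of the path, with C8-C7 at 2.33 Å (bond order 0.12), C1-C8 at 1.58 Å (0.86). Next you want the top of the path. Its position is quickly said: the transition state lies at 61% of the stretch of the path in which the bonds change. How high is it? The computed profile has a 66.8 kcal/mol barrier in electronic energy above the minimum at the reactant end of the path at B3LYP-D3(BJ)/def2-SVP in the gas phase. A single-point energy on the same geometry yields a 65.4 kcal/mol barrier in electronic energy above the minimum at the reactant end of the path at ωB97M-V/def2-TZVP//B3LYP-D3(BJ)/def2-SVP in the gas phase. On the height, then: the blind forecast of 33.0 kcal/mol for the barrier in electronic energy above the minimum at the reactant end of the path at B3LYP-D3(BJ)/def2-SVP in the gas phase came out 33.8 kcal/mol too low.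

Which of the two contacts of C8 has come further at the top? There, C8-C7 is further along than C1-C8 at the transition state. Turning to the sequence along the path: the blind forecast that C1-C8 would change before C8-C7 along the path has the numbers leaning against it: they put C8-C7 ahead at the transition state, though not by enough on every measure for a firm call. The forecast that the transition state would be late does not hold: judged by how far the bond changes have come, the transition state is central.

Now keep your eye on the same two distances at the product end of the stretch, where at 97% of the stretch of the path in which the bonds change the electronic energy at B3LYP-D3(BJ)/def2-SVP in the gas phase is 41.0 kcal/mol above the minimum at the reactant end of the path, with C8-C7 at 1.56 Å (bond order 0.92), C1-C8 at 2.32 Å (0.09). As for the number of stages, the blind forecast that the path would run in one stage holds: the path has a single stage.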